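A: Read the groups off the drawing: `c1ccc([C@H:8]2[CH:5]=[C:1](c3ccco3)[CH2:9][N:7]=[N:2]2)cc1>>c1ccc(/[CH:8]=[CH:5]\[C:1](c2ccco2)=[CH2:9])cc1.[N:7]#[N:2]`. The reactant holds a six-membered ring of four carbons and two nitrogens. C8 bears a phenyl group and one hydrogen, and it is bonded to N2. C9 is a methylene carbon bonded to N7. N2 and N7 are joined by a double bond, and that unit bridges C8 and C9.

B: Where is the carbon-carbon double bond of the ring?

A: Between C5 and C1. C5 carries one hydrogen and is bonded to C8. C1 carries the furyl group and is bonded to C9. Each carbon bonded to nitrogen therefore has a doubly bonded carbon as its neighbour: the phenyl group stands on one of the two, and the furyl group stands next to the other.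

B: And the product side?

A: Two molecules. N2 and N7 leave as the nitrogen molecule. The four carbons stay as an open chain, C8, C5, C1, C9, with the phenyl group at one end, a methylene at the other and the furyl group on C1.

B: Which bonds must break to get there?

A: Two of them, C9-N7 and C8-N2. No bond forms between atoms that were apart in the reactant; the rest is a change of bond order. The chain as drawn is a diene, with its double bonds at C5-C8 and C9-C1 and a single bond at C1-C5.

B: What does the drawing say about stereochemistry?

A: C8 is the one stereocentre of the reactant, and the product has none. The product as drawn has the phenyl group and C1 on the same side of the double bond C5-C8.

B: How high is the barrier to all this?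

A: No structure was relaxed in a solvent: each number there rests on single points at the gas-phase geometries and is set against the gas phase; energies are electronic, at B3LYP-D3(BJ)/def2-SVP, the barrier counted from the minimum at the reactant end of the path; 0.5 kcal/mol or less counts as about the same. For the loss of the nitrogen molecule from this ring the calculation gives a barrier of 9.2 kcal/mol in the gas phase.

B: The conductor-like model raises the barrier by 2.2 kcal/mol in acetonitrile and raises it by 1.2 kcal/mol in toluene.

A: SMD raises the barrier by 2.8 kcal/mol in acetonitrile and raises it by 1.5 kcal/mol in toluene.

B: The two continuum models part most for acetonitrile: SMD gives a barrier 0.6 kcal/mol higher than the conductor-like model.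

A: By charge is meant the IAO charge. The labelled atoms are the six ring atoms as drawn, C8, C5, C1, C9, N7 and N2: at them C9-N7 and C8-N2 break, C9-C1 and C5-C8 rise to double bonds, C1-C5 drops to a single bond and N2-N7 becomes a triple bond.

B: At the transition state the labelled atoms bear about as much charge, signs aside, as at the reactant end of the path. Take 100 steps computed alike whose labelled atoms bear about as much charge, signs aside, at the transition state: acetonitrile in the conductor-like model lowers the barrier in 51 of them, leaves it about the same in 33 and raises it in 16; this step is among the 16 with the higher barrier; in SMD acetonitrile raises this step's barrier.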